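Selenium in the first molecule carries two groups: a methyl group and a benzene ring with a trifluoromethyl group para to it. The second molecule is a three-membered ring of one carbon and two oxygens, and its ring carbon bears a methyl group and a trifluoromethyl group. Neither molecule carries a formal charge as drawn. With labels on the reacting atoms, the step is `C[Se:4]c1ccc(C(F)(F)F)cc1.C[C@@:5]1(C(F)(F)F)[O:6][O:2]1>>C[Se@@:4](c1ccc(C(F)(F)F)cc1)=[O:6].C[C:5](C(F)(F)F)=[O:2]`.

The step drawn here, read from left to right, is an oxidation of a selenide to the selenoxide by a dioxirane.

Three drawn bonds change: Se4-O6 forms, O6-O2 breaks and O6-C5 breaks. O6 is the one atom that changes partners, moving from the ring to selenium. O2 stays on C5, and O2-C5 rises to a double bond. Selenium keeps its methyl group and its ring, and C5 keeps its methyl and trifluoromethyl groups.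

How high is the barrier to this transfer? And which number deserves that name, when one saddle point can be quoted in several kinds of energy? In which direction does each kind move the figure, and by how much?

For all that comes now, unless the sentence names something else, read every energy as electronic energy at ωB97M-V/def2-TZVP on geometries from B3LYP-D3(BJ)/def2-SVP in the gas phase and every barrier as measured from the separated molecules. The starting point is the bare electronic energy of the saddle point. The calculation gives a barrier that comes to 3.5 kcal/mol above the separated molecules, in electronic energy at ωB97M-V/def2-TZVP//B3LYP-D3(BJ)/def2-SVP in the gas phase.

Zero-point energy is the first term to enter. The saddle point then carries a barrier that comes to 3.4 kcal/mol above the separated molecules, in electronic energy with zero-point energy at ωB97M-V/def2-TZVP//B3LYP-D3(BJ)/def2-SVP in the gas phase. As a shift, going from electronic energy to electronic energy with zero-point energy at B3LYP-D3(BJ)/def2-SVP in the gas phase moves the barrier, counted from the separated molecules, by 0.1 kcal/mol: the two values count as about the same.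

Next, the computed saddle point has a barrier that comes to 3.7 kcal/mol above the separated molecules, in enthalpy at ωB97M-V/def2-TZVP//B3LYP-D3(BJ)/def2-SVP in the gas phase. Put as a shift, going from electronic energy to enthalpy at B3LYP-D3(BJ)/def2-SVP in the gas phase moves the barrier, counted from the separated molecules, by 0.2 kcal/mol: the two values count as about the same.

What becomes of the figure once free energy is the measure? The answer here is a barrier that comes to 15.7 kcal/mol above the separated molecules, in free energy (harmonic, 1 atm) at ωB97M-V/def2-TZVP//B3LYP-D3(BJ)/def2-SVP in the gas phase. Seen as a shift, going from electronic energy to free energy (harmonic, 1 atm) at B3LYP-D3(BJ)/def2-SVP in the gas phase raises the barrier, counted from the separated molecules, by 12.2 kcal/mol.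

Does the treatment of the low modes move the figure again? Their treatment after Grimme yields a barrier that comes to 17.1 kcal/mol above the separated molecules, in free energy (low modes after Grimme, 1 atm) at ωB97M-V/def2-TZVP//B3LYP-D3(BJ)/def2-SVP in the gas phase. In shift form, going from electronic energy to free energy (low modes after Grimme, 1 atm) at B3LYP-D3(BJ)/def2-SVP in the gas phase raises the barrier, counted from the separated molecules, by 13.6 kcal/mol.

One choice remains, the standard state. The standard state of a free energy for dissolved molecules is the reference concentration at which each of them is taken to stand. With that reference, the harmonic treatment yields a barrier that comes to 13.8 kcal/mol above the separated molecules, in free energy (harmonic, 1 M) at ωB97M-V/def2-TZVP//B3LYP-D3(BJ)/def2-SVP in the gas phase. The treatment after Grimme, with the same reference, comes to a barrier that comes to 15.2 kcal/mol above the separated molecules, in free energy (low modes after Grimme, 1 M) at ωB97M-V/def2-TZVP//B3LYP-D3(BJ)/def2-SVP in the gas phase.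

Where does the step lead?

The path has a -36.8 kcal/mol reaction energy between the minima at the two ends of the path, in electronic energy at B3LYP-D3(BJ)/def2-SVP in the gas phase.

It also has a -39.4 kcal/mol reaction energy between the minima at the two ends of the path, in electronic energy at ωB97M-V/def2-TZVP//B3LYP-D3(BJ)/def2-SVP in the gas phase.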